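What happens to the bonds in this step, and how high is its barrier in two kinds of calculation?

Start with the structures as drawn, and with the groups that sit on the atoms that react: `Fc1ccc([C:2]#[N+:5][CH2-:7])cc1.C[C:4]#[C:1]c1ccoc1>>C[C:4]1=[C:1](c2ccoc2)[C:2](c2ccc(F)cc2)=[N:5][CH2:7]1`. The step drawn here, read from left to right, is a 1,3-dipolar cycloaddition of a nitrile ylide to an alkyne.

In the ylide, the three-atom chain runs C2, N5, C7. C2 carries a phenyl ring with a fluorine on the ring carbon opposite the point of attachment, and a triple bond joins it to N5. N5 bears the formal positive charge. C7 is a methylene end with two hydrogens and the formal negative charge. The two ends of the alkyne carry different groups: C1 bears a furan ring, joined through a ring carbon that has no bond to the ring oxygen, and C4 bears a methyl group. Neither alkyne carbon has a hydrogen.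

Now read the labels across the arrow. No atom is lost: the product holds every atom of the two reactants. Two bonds form, and each joins an end of the chain to an end of the alkyne. C2-C1 forms between the two carbons that carry rings. C7-C4 forms between the methylene end and the carbon with the methyl group. C1-C4, a triple bond on the left, stands as a double bond on the right. The product holds a new five-membered ring of C1, C2, N5, C7 and C4, and it has no formal charges. In it, C2 keeps the fluorophenyl ring and has a double bond to N5, C1 keeps the furan ring, C4 keeps the methyl group, and C7 is a methylene group between N5 and C4.

Gas phase, electronic energies, barriers from the separated molecules; the geometries come from B3LYP-D3(BJ)/def2-SVP. This step's barrier reads 16.5 kcal/mol at B3LYP/def2-SVP and 7.2 kcal/mol at B3LYP-D3(BJ)/def2-SVP, a move by -9.3 kcal/mol. Eight of ten of the 31 steps of its class computed alike show a move between -11.5 kcal/mol and -5.6 kcal/mol, with a median of -6.4 kcal/mol: this step lies inside that span. Add the class's median to a barrier at B3LYP/def2-SVP: in eight of ten or more of these steps the sum lay within 5.1 kcal/mol of the barrier at B3LYP-D3(BJ)/def2-SVP; on a next step of the class allow for as much. For this step the sum is 10.1 kcal/mol and the barrier at B3LYP-D3(BJ)/def2-SVP 7.2 kcal/mol: 2.9 kcal/mol apart, within the allowance; with nothing added the two barriers lie 9.3 kcal/mol apart; this step is itself among the 31 steps counted.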